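For the step `COC[CH2:7][OH:6].C[CH:9]=[O:8]>>COC[CH:7]=[O:6].C[CH2:9][OH:8]`, which bonds change between which atoms, and what does its barrier say for a next step of the same class?

The alcohol carbon C7 bears O6, H7, a second hydrogen that carries no label, and a methoxymethyl group, in which a methylene carbon links C7 to an ether oxygen and, through it, to a methyl group. O6 is a hydroxyl oxygen and bears H6. The partner is the aldehyde `C[CH:9]=[O:8]`: its carbonyl carbon C9 bears a methyl group and one hydrogen and is doubly bonded to O8, which bears nothing else. Both molecules are neutral as drawn.

The step drawn here, read from left to right, is an uncatalysed transfer of two hydrogens from an alcohol to a carbonyl group.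

The alcohol `COC[CH2:7][OH:6]` is the molecule that gives up the two hydrogens, and the aldehyde receives them. Two bonds break: H7-C7, a carbon-hydrogen bond, and O6-H6, an oxygen-hydrogen bond. Two bonds form: H7-C9 on the carbonyl carbon and H6-O8 on the carbonyl oxygen. The hydrogen taken from carbon therefore ends on carbon, and the hydrogen taken from oxygen ends on oxygen. C7-O6 rises to a double bond, and C9-O8 drops to a single bond. The ether oxygen and the methyl groups keep all their bonds. The products are the aldehyde `COC[CH:7]=[O:6]`, with its new carbonyl group at C7, and the alcohol `C[CH2:9][OH:8]`, whose C9 now bears the former H7 and whose O8 now bears the former H6.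

Gas phase, electronic energies, barriers from the separated molecules; the geometries come from B3LYP-D3(BJ)/def2-SVP. 22.2 kcal/mol at B3LYP-D3(BJ)/def2-SVP, 30.7 kcal/mol at ωB97M-V/def2-TZVP: this step's barrier moves by +8.5 kcal/mol between the two. In its class, 92 steps computed alike, the same change comes to +9.1 kcal/mol in the median and to between +8.6 kcal/mol and +9.9 kcal/mol in eight of ten: this step lies under the lower end of that span. For a next step of this class computed alike: add the class's median to the barrier at B3LYP-D3(BJ)/def2-SVP and allow for 0.8 kcal/mol: in eight of ten or more of these steps the sum lay that near the barrier at ωB97M-V/def2-TZVP. For this step the sum is 31.3 kcal/mol and the barrier at ωB97M-V/def2-TZVP 30.7 kcal/mol: 0.6 kcal/mol apart, within the allowance; the allowance is the longer of the span's two sides, so a step beyond the span's nearer end can still lie within the allowance; taken as it is, the barrier at B3LYP-D3(BJ)/def2-SVP misses that at ωB97M-V/def2-TZVP by 8.5 kcal/mol; this step is one of the 92 steps counted.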